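In `[H]/N=C1/[C:4](C)=[C:1]([NH2:8])[CH:7]1C>>[H]/N=C1/[C:4](C)([C-:1]=[NH2+:8])[CH:7]1C` the bond to be made is C7-C4 and the bond to be broken is C7-C1. The steps of one class all share one pattern of changing bonds between the same elements; in this step a carbon-carbon bond forms, a carbon-carbon bond breaks, a carbon-nitrogen single bond becomes a double bond and a carbon-carbon double bond becomes a single bond; the members are steps that start from one molecule, taken from a public data set and computed anew. The class takes in which changing bonds share an atom and leaves out all else in a structure; in size the members go up to 10 non-hydrogen atoms.

What is the starting molecule? It has a four-membered carbon ring of C1, C4, C7 and one unlabelled carbon. That unlabelled carbon carries a double bond to a nitrogen outside the ring, and this nitrogen bears one hydrogen. C1 and C4 are joined by the ring double bond. C4 bears a methyl group, C1 bears the amino group with N8, and C7 bears a hydrogen and a methyl group. The drawing shows no formal charge.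

What happens to the other two bonds? C1-C4 drops to a single bond and C1-N8 rises to a double bond. C7 is the atom common to the bond made and the bond broken, and C1 is common to C7-C1, C1-C4 and C1-N8.

What is new in the product? A three-membered ring of C4, C7 and the unlabelled carbon now stands in the drawing. C4 bears four carbon neighbours. C1 lies outside the ring, with C4 and N8 as its two neighbours and a formal negative charge, and N8 bears two hydrogens and a formal positive charge.

In this class one molecule passes through the saddle point; level, geometries and harmonic frequencies: B3LYP-D3(BJ)/def2-SVP, gas phase; both barriers count from the minimum at the reactant end of the path. The zero-point energy is the vibrational energy left at absolute zero; the saddle point's share less the starting point's is added to the electronic barrier. With zero-point energy the barrier of this step reads 70.3 kcal/mol, in electronic energy 72.7 kcal/mol: they differ by the correction, -2.4 kcal/mol. Among 110 steps of this class the correction runs from -2.6 kcal/mol to -1.6 kcal/mol in four cases of five, with -2.0 kcal/mol as its median; the step told here lies inside that range. The rule to carry over: electronic barrier less 2.0 kcal/mol gives the barrier with zero-point energy, within 0.6 kcal/mol for at least four in five counted steps. For this step the median correction gives 70.7 kcal/mol, the computed barrier 70.3 kcal/mol: a gap of 0.4 kcal/mol, inside the margin.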